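On seeing the structures, the forecaster reasoned that the substituents would decide the course of the step. The step as drawn is `O=C1CC[N+:6](=[CH2:5])[N-:4]1.CN(C)C(=O)[CH:1]=[CH2:7]>>CN(C)C(=O)[C@@H:1]1[CH2:5][N:6]2CCC(=O)[N:4]2[CH2:7]1`. As drawn, from left to right, this step is a 1,3-dipolar cycloaddition of an azomethine imine to an alkene. Partner A is `[CH2:5]=[N+:6]1CCC(=O)[N-:4]1`, which bears N4, C5 and N6, and partner B is `[CH2:7]=[CH:1]C(=O)N(C)C`, which bears C1 and C7.

In partner A, C5 is a methylene carbon joined by a drawn double bond to N6, which carries the formal positive charge. N4 carries the formal negative charge and is attached to the ring carbonyl carbon. Two methylene carbons complete that five-membered ring between N6 and the carbonyl carbon. In partner B, the dimethylamide group stands on C1, and C7 is the terminal methylene carbon. The bonds C5-C1 and N4-C7 form, while C5-N6 drops to a single bond and C1-C7 drops to a single bond. The product as drawn holds two five-membered rings that share a nitrogen-nitrogen bond.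

The forecaster reasoned that the dimethylamide group would make the alkene the electron-poor partner, and it reasoned that the other partner would act as the electron donor. The forecaster thought that the ring carbonyl would draw on the lone pair of N4 and blunt its nucleophilicity. The forecaster judged C5 to be the softer and more polarisable end. The forecaster expected C5-C1 to be the shorter forming bond at the transition state, and it expected N4-C7 to stay the longer one by a clear margin. For the barrier above the complex of the two partners, the forecaster guessed a definite height. The forecaster expected a central transition state because both forming bonds should still be long and the alkene should be only partly pyramidalised.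

The path runs in one stage, and the saddle point carries a single imaginary frequency of 392i cm-1. The optimised structure has C5-C1 at 2.25 Å at the transition state. The forecast of 2.20 Å for C5-C1 turned out 0.05 Å too short, which counts as a hit. The same structure places N4-C7 at 2.03 Å. The forecast of 2.55 Å for N4-C7 turned out 0.52 Å too long. The path ends with C5-C1 at 1.56 Å at the product end of the path and N4-C7 at 1.45 Å.

Now the height of the climb. Energies are given in electronic energy at M06-2X/def2-TZVP//B3LYP-D3(BJ)/def2-SVP in the gas phase and a barrier is counted from the complex of the two partners, unless something else is named. The step requires 12.2 kcal/mol of electronic energy to distort partner A into its transition-state shape at B3LYP-D3(BJ)/def2-SVP in the gas phase. It also requires 9.7 kcal/mol of electronic energy to distort partner B into its transition-state shape at B3LYP-D3(BJ)/def2-SVP in the gas phase. Against these costs stands an electronic interaction energy of -24.1 kcal/mol between the two distorted partners at the transition state at B3LYP-D3(BJ)/def2-SVP in the gas phase. The two ends of the path are separated by a reaction energy of -31.8 kcal/mol at M06-2X/def2-TZVP//B3LYP-D3(BJ)/def2-SVP in the gas phase, in electronic energy, between the minima at the two ends of the path. The calculation gives a 13.0 kcal/mol barrier at M06-2X/def2-TZVP//B3LYP-D3(BJ)/def2-SVP in the gas phase, in electronic energy, above the complex of the two partners. The blind forecast of 13.0 kcal/mol for the barrier in electronic energy above the complex of the two partners at M06-2X/def2-TZVP//B3LYP-D3(BJ)/def2-SVP in the gas phase turned out exactly right, which counts as a hit.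

How far have the bonds come at the saddle point? The charges are IAO charges and the bond orders are of Wiberg's kind, in the IAO basis, at B3LYP-D3(BJ)/def2-SVP. The structure there has C5-C1 with a bond order of 0.35 at the transition state and N4-C7 with a bond order of 0.43. The two bonds drawn double in the reactants appear as C5-N6 with a bond order of 1.40 and C1-C7 with a bond order of 1.42. C5-C1 has covered 35% of the way to its product bond order, and N4-C7 has covered 42% of the way to its product bond order. The two forming bonds have made 38% of their change in bond order on average. The blind forecast that the transition state would be central does not hold: the saddle point is early.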